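`O=[C:9]=[CH:5]F.Fc1cc(F)cc([CH:1]=[O:3])c1`

Two new bonds have to be made in this step, C5-C1 and C9-O3. C5-C9 drops to a single bond, and C1-O3 drops to a single bond. In `O=[C:9]=[CH:5]F`, C5 carries the fluorine atom and is doubly bonded to C9, which is in turn doubly bonded to its terminal oxygen. In the aldehyde `[O:3]=[CH:1]c1cc(F)cc(F)c1`, C1 carries the aryl ring with its two fluorine atoms and is doubly bonded to O3. The product `O=[C:9]1[O:3][C@@H:1](c2cc(F)cc(F)c2)[C@H:5]1F` holds a four-membered ring of three carbon atoms and one oxygen atom. C9 keeps its exocyclic oxygen as a carbonyl group, and C5 and C1 each keep their hydrogen.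

The saddle point between the two sides was located at B3LYP-D3(BJ)/def2-SVP, and the minima on both sides were optimised at that level too. M06-2X/def2-TZVP and PBE0-D3(BJ)/def2-TZVP enter as single points on those geometries. How high is the barrier to this step at each of the three levels? By how much does the number differ from one level to the next? What does each level give for the energy of the whole step?

Throughout, energies are given in electronic energy at B3LYP-D3(BJ)/def2-SVP in the gas phase, unless something else is named, and a barrier is counted from the separated molecules. The shifts come next, one level at a time. Set against B3LYP-D3(BJ)/def2-SVP, M06-2X/def2-TZVP//B3LYP-D3(BJ)/def2-SVP raises the barrier, counted from the separated molecules, by 5.6 kcal/mol, both in electronic energy in the gas phase. For the remaining level, set against B3LYP-D3(BJ)/def2-SVP, PBE0-D3(BJ)/def2-TZVP//B3LYP-D3(BJ)/def2-SVP moves the barrier, counted from the separated molecules, by 0.2 kcal/mol, which counts as about the same, both in electronic energy in the gas phase.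

Now the barriers themselves. On the geometries optimised at B3LYP-D3(BJ)/def2-SVP, the saddle point's and those of the minima on both sides, the barrier in electronic energy above the separated molecules in the gas phase comes to 8.1 kcal/mol at B3LYP-D3(BJ)/def2-SVP, 13.7 kcal/mol at M06-2X/def2-TZVP and 7.9 kcal/mol at PBE0-D3(BJ)/def2-TZVP.

The energy of the whole step is the last open question. The step comes out with a -39.9 kcal/mol reaction energy in electronic energy between the separate, relaxed molecules of the two sides at B3LYP-D3(BJ)/def2-SVP in the gas phase. Next comes a -40.2 kcal/mol reaction energy in electronic energy between the separate, relaxed molecules of the two sides at M06-2X/def2-TZVP//B3LYP-D3(BJ)/def2-SVP in the gas phase. The remaining entry is a -43.9 kcal/mol reaction energy in electronic energy between the separate, relaxed molecules of the two sides at PBE0-D3(BJ)/def2-TZVP//B3LYP-D3(BJ)/def2-SVP in the gas phase.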